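A pyridine ring sits on one of the reacting atoms, and the other three carry hydrogens alone: `c1cc([C:6]2=[CH:2][CH2:5][CH2:3]2)ccn1>>c1cc([C:6]([CH:2]=[CH2:5])=[CH2:3])ccn1`.

As drawn, from left to right, this step is an electrocyclic ring opening of a cyclobutene.

Which atoms make up the four-membered ring of the reactant? C6, C2, C5 and C3, in that sequence around the ring. C6 and C2 share the double bond of the ring, while C2-C5, C3-C5 and C3-C6 are single bonds.

What does each of these atoms bear? C6 carries the pyridine ring and no hydrogen. C2 carries one hydrogen. C3 and C5 are methylene carbons with two hydrogens each, and they are bonded to one another. The pyridine ring is joined to C6 through the carbon opposite its nitrogen, and that nitrogen bears no substituent.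

Which bond breaks? C3-C5 breaks, the single bond between the two methylene carbons. No bond forms between atoms that were apart in the reactant.

What becomes of the other three ring bonds? C3-C6 rises to a double bond, C2-C5 rises to a double bond, and C6-C2 drops to a single bond.

What is new in the product? It is an open-chain diene, with two carbon-carbon double bonds joined through C6-C2. C3 and C5 are now methylene ends.

Does anything else change? No hydrogen moves between atoms. The pyridine ring and its bond to C6 stand as drawn in both structures.

In this class one molecule passes through the saddle point; level, geometries and harmonic frequencies: B3LYP-D3(BJ)/def2-SVP, gas phase; both barriers count from the reactant at its lowest located minimum. Vibrations keep half a quantum each even at absolute zero: the zero-point energy; its change on the way to the saddle point goes into the barrier. 35.5 kcal/mol in electronic energy, 33.7 kcal/mol with zero-point energy: a correction of -1.8 kcal/mol. Four in five of 208 counted reactions of the class show a correction from -2.1 kcal/mol to -1.6 kcal/mol, median -1.8 kcal/mol. What to try on a further reaction of the class: take off 1.8 kcal/mol, allow a margin of 0.3 kcal/mol; at least four cases in five stayed inside that. Here: 33.7 kcal/mol with the median correction, 33.7 kcal/mol by the calculation: 0.0 kcal/mol apart, inside the margin.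

How often such an estimate holds was counted on some computed cases of the class; for further cases it may hold less often.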